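`[N-:6]=[N+:9]=[O:1].C1CC1[CH:8]=[CH2:5]`

Notes to self, so I can rebuild this later. The cyclopropyl ring sits directly on C8 of the alkene, and its neighbour C5 is a bare methylene end. In the other partner, a chain of three atoms, O1 and N6 are the ends and N9 is the middle; N9 carries the formal plus charge, N6 the formal minus charge.

The step as drawn: `[N-:6]=[N+:9]=[O:1].C1CC1[CH:8]=[CH2:5]>>C1CC1[C@@H:8]1[O:1][N:9]=[N:6][CH2:5]1`

The step drawn here, read from left to right, is a 1,3-dipolar cycloaddition of nitrous oxide to an alkene.

Reading the drawing: O1-C8 forms and N6-C5 forms, and these two new bonds close a five-membered ring of C8, O1, N9, N6 and C5 in the product. C8-C5 drops to a single bond, and O1-N9 drops to a single bond. N6-N9 is drawn double on both sides of the arrow. The cyclopropyl ring stays on C8 as drawn, and its own bonds are untouched.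

The saddle point and the minima on both sides were optimised at B3LYP-D3(BJ)/def2-SVP, in the gas phase. At the saddle point the reacting atoms form a ring of five atoms. Every other level here is a single point on those same structures. So, for my notes, two open questions: how high is the barrier at each level, and how far apart do the levels put it?

For the bookkeeping, unless something else is named, an energy here is an electronic energy at B3LYP-D3(BJ)/def2-SVP in the gas phase and a barrier is counted from the separated molecules. The starting entry is a 22.4 kcal/mol barrier in electronic energy above the separated molecules at B3LYP-D3(BJ)/def2-SVP in the gas phase. The first single point on these structures has a 24.0 kcal/mol barrier in electronic energy above the separated molecules at B3LYP/6-31G(d)//B3LYP-D3(BJ)/def2-SVP in the gas phase. The second single point comes out with a 19.6 kcal/mol barrier in electronic energy above the separated molecules at B3LYP-D3(BJ)/6-31G(d)//B3LYP-D3(BJ)/def2-SVP in the gas phase.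

Now the two ends of the path, in the same order of levels. The optimisation level has a reaction energy of -8.5 kcal/mol in electronic energy between the separate, relaxed molecules of the two sides at B3LYP-D3(BJ)/def2-SVP in the gas phase. The first single point gives a reaction energy of -9.2 kcal/mol in electronic energy between the separate, relaxed molecules of the two sides at B3LYP/6-31G(d)//B3LYP-D3(BJ)/def2-SVP in the gas phase. The second has a reaction energy of -13.7 kcal/mol in electronic energy between the separate, relaxed molecules of the two sides at B3LYP-D3(BJ)/6-31G(d)//B3LYP-D3(BJ)/def2-SVP in the gas phase.

Back to the barrier, and how each single point stands against the geometry's own level. Taking the first single point: going from B3LYP-D3(BJ)/def2-SVP to B3LYP/6-31G(d)//B3LYP-D3(BJ)/def2-SVP, in electronic energy in the gas phase, raises the barrier, counted from the separated molecules, by 1.6 kcal/mol. For the second one, going from B3LYP-D3(BJ)/def2-SVP to B3LYP-D3(BJ)/6-31G(d)//B3LYP-D3(BJ)/def2-SVP, in electronic energy in the gas phase, lowers the barrier, counted from the separated molecules, by 2.8 kcal/mol.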